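`N#Cc1cccc([C:4]#[N+:8][O-:2])c1.C1[CH:9]=[CH:6]1`

How far along its path does the saddle point of this step lie, and where does that stand among steps of its kind?

The ring in which the bonds change has five atoms at the saddle point, C4, N8, O2, C6 and C9, and these atoms come from the two molecules on the left of this reaction: `N#Cc1cccc([C:4]#[N+:8][O-:2])c1.C1[CH:9]=[CH:6]1>>N#Cc1cccc([C:4]2=[N:8][O:2][C@H:6]3C[C@@H:9]23)c1`. As drawn, from left to right, this step is a 1,3-dipolar cycloaddition of a nitrile oxide to an alkene.

Take the left-hand molecule. Its reacting part is a chain of three atoms: C4 is triple-bonded to N8, N8 carries a formal positive charge, and O2, single-bonded to N8, carries a formal negative charge. C4 holds no hydrogen. Its one substituent is a benzene ring, and that ring bears a cyano group in the meta position to C4. The cyano group stays as drawn on both sides of the arrow.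

The other molecule is cyclopropene, a three-membered ring of C6, C9 and one methylene carbon. C6 and C9 are joined by the double bond, each bears one hydrogen, and the methylene carbon is bonded to both of them. No other group stands on either atom.

Now read across the arrow. Two bonds form: C4-C9 joins the carbon end of the chain to one alkene carbon, and O2-C6 joins the oxygen end to the other. C4-N8 drops to a double bond, and C9-C6 drops to a single bond. N8-O2 is drawn as a single bond on both sides. The formal charges on N8 and O2 are gone in the product, which is neutral at every atom as drawn.

In the product, C4 carries the benzene ring and is bonded to C9 and doubly to N8. C6 bears O2 and a hydrogen, C9 bears C4 and a hydrogen, and both remain in the three-membered ring with the methylene carbon. The new ring and the three-membered ring share the C9-C6 bond, and the drawing fixes the configuration at C6 and C9.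

The path was followed from the saddle point down to both ends. How far have C4-C9 and O2-C6 come at that point, and how does the step stand beside its class?

At B3LYP-D3(BJ)/def2-SVP in the gas phase: electronic energies, counted from the complex of the two partners; a bond's progress is the share made of its change in Wiberg bond order between the path's two ends. The barrier comes to 10.2 kcal/mol, the reaction energy to -65.4 kcal/mol. At the saddle point C4-C9 measures 2.28 Å (bond order 0.23) and O2-C6 measures 2.43 Å (bond order 0.17). On the mean the two forming bonds have come 20% of their way at the saddle point; the 1,461 steps of its class computed alike show a median of 26%, eight of ten between 21% and 31%: this step lies at the lower edge of that span, within a point of its end. Halved at the median of their reaction energies, -34.6 kcal/mol, these steps show a median of 24% at the saddle points of the more downhill half and of 29% in the other half: in this class the bonds have come less far at the saddle points of the more downhill steps; this step is of the more downhill half. Beside two other classes computed alike, from the most downhill on, each with its median reaction energy and the median of how far the bonds have come at its saddle points: this step's own class, 1,461 steps: -34.6 kcal/mol, 26%; 120 steps of the kind a propargyl Claisen-type [3,3]-sigmatropic rearrangement to an allene: -24.9 kcal/mol, 38%; 152 steps of the kind a [1,5]-sigmatropic shift of a silyl group around a cyclopentadiene ring: +1.4 kcal/mol, 51%. Eight of ten or more of the steps of this step's class keep within 5 points of its median; allow for as much on a next step of the class; less far the more downhill that next step is. On the same geometries the more reliable ωB97M-V/def2-TZVP puts this step's reaction energy about 6 kcal/mol lower than B3LYP-D3(BJ)/def2-SVP does, which would make it about -71 kcal/mol. At ωB97M-V/def2-TZVP the median reaction energy for this step's class would be about -45 kcal/mol in place of -34.6 kcal/mol.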